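Take the structures as drawn, `COC(=O)[C:2]1=[CH:3][C@@H:4]2C[C@@H]([N+](=O)[O-])[C@H:8]1[O:7][C:9]2=O>>COC(=O)[C:2]1=[CH:8][C@H]([N+](=O)[O-])C[CH:4]=[CH:3]1.O=[C:9]=[O:7]`, and start with what sits on the reacting atoms. The reactant holds a carbon ring of six atoms, spanned by a lactone bridge. C8 carries the bridge oxygen O7, and its neighbours are C2, which bears the methyl ester group, and a carbon that bears the nitro group. C4, at the other bridgehead, carries the carbonyl carbon C9 and is joined to C3. Two bonds must break, C4-C9 and C8-O7. Going to the products, C4-C3 and C2-C8 rise to double bonds, C3-C2 drops to a single bond, and O7-C9 rises to a double bond.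

As drawn, from left to right, this step is a retro-Diels-Alder loss of carbon dioxide from the bicyclic adduct of a 2-pyrone and an alkene.

How high is the barrier of this step? And is that one number, or several? Before any value, barriers are counted from the reactant at its lowest located minimum; unless something else is named they are given in electronic energy, in the gas phase, at ωB97M-V/def2-TZVP//B3LYP-D3(BJ)/def2-SVP. For this saddle point you get a barrier of 38.9 kcal/mol in electronic energy above the reactant at its lowest located minimum at ωB97M-V/def2-TZVP//B3LYP-D3(BJ)/def2-SVP in the gas phase.

Now walk from one kind of energy to the next, keeping the same saddle point. Bring in the zero-point energy and you reach a barrier of 36.2 kcal/mol in electronic energy with zero-point energy above the reactant at its lowest located minimum at ωB97M-V/def2-TZVP//B3LYP-D3(BJ)/def2-SVP in the gas phase. What about enthalpy? You find a barrier of 36.6 kcal/mol in enthalpy above the reactant at its lowest located minimum at ωB97M-V/def2-TZVP//B3LYP-D3(BJ)/def2-SVP in the gas phase. And free energy? The calculation has a barrier of 36.2 kcal/mol in free energy (harmonic, 1 atm) above the reactant at its lowest located minimum at ωB97M-V/def2-TZVP//B3LYP-D3(BJ)/def2-SVP in the gas phase.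

The treatment of low modes after Grimme gives each vibration an entropy between that of a harmonic oscillator and that of a free rotor, closer to the rotor the softer the vibration, while zero-point energy and enthalpy stay harmonic. That treatment leads to a barrier of 36.0 kcal/mol in free energy (low modes after Grimme, 1 atm) above the reactant at its lowest located minimum at ωB97M-V/def2-TZVP//B3LYP-D3(BJ)/def2-SVP in the gas phase.

What of the standard state? The harmonic treatment brings a barrier of 36.2 kcal/mol in free energy (harmonic, 1 M) above the reactant at its lowest located minimum at ωB97M-V/def2-TZVP//B3LYP-D3(BJ)/def2-SVP in the gas phase. With the low modes treated as just described, you have a barrier of 36.0 kcal/mol in free energy (low modes after Grimme, 1 M) above the reactant at its lowest located minimum at ωB97M-V/def2-TZVP//B3LYP-D3(BJ)/def2-SVP in the gas phase.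

Next, hold the geometries and ask what the level of theory does. Keeping the structures of the saddle point and of the minima on both sides as B3LYP-D3(BJ)/def2-SVP gave them, the barrier in electronic energy above the reactant at its lowest located minimum in the gas phase is 32.0 kcal/mol at B3LYP-D3(BJ)/def2-SVP, 30.1 kcal/mol at B3LYP-D3(BJ)/def2-TZVP, 39.3 kcal/mol at M06-2X/def2-TZVP, 37.1 kcal/mol at PBE0-D3(BJ)/def2-SVP and 38.9 kcal/mol at ωB97M-V/def2-TZVP. Now set each against the level that made the geometries. First, going from B3LYP-D3(BJ)/def2-SVP to B3LYP-D3(BJ)/def2-TZVP//B3LYP-D3(BJ)/def2-SVP, in electronic energy in the gas phase, lowers the barrier, counted from the reactant at its lowest located minimum, by 1.9 kcal/mol. Next, going from B3LYP-D3(BJ)/def2-SVP to M06-2X/def2-TZVP//B3LYP-D3(BJ)/def2-SVP, in electronic energy in the gas phase, raises the barrier, counted from the reactant at its lowest located minimum, by 7.3 kcal/mol. Then, going from B3LYP-D3(BJ)/def2-SVP to PBE0-D3(BJ)/def2-SVP//B3LYP-D3(BJ)/def2-SVP, in electronic energy in the gas phase, raises the barrier, counted from the reactant at its lowest located minimum, by 5.1 kcal/mol.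

What does a continuum around the molecule do? Going from the gas phase to a conductor-like polarizable continuum model of acetonitrile at B3LYP-D3(BJ)/def2-SVP, in electronic energy, moves the barrier, counted from the reactant at its lowest located minimum, by 0.2 kcal/mol, which counts as about the same. With the second model of that solvent, going from the gas phase to the SMD (solvation model based on density) continuum model of acetonitrile at B3LYP-D3(BJ)/def2-SVP, in electronic energy, moves the barrier, counted from the reactant at its lowest located minimum, by 0.2 kcal/mol, which counts as about the same. Turning to the other solvent, going from the gas phase to a conductor-like polarizable continuum model of toluene at B3LYP-D3(BJ)/def2-SVP, in electronic energy, moves the barrier, counted from the reactant at its lowest located minimum, by 0.1 kcal/mol, which counts as about the same. Its second model completes the comparison: going from the gas phase to the SMD (solvation model based on density) continuum model of toluene at B3LYP-D3(BJ)/def2-SVP, in electronic energy, moves the barrier, counted from the reactant at its lowest located minimum, by 0.1 kcal/mol, which counts as about the same.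

Where does the step lead? The path has a reaction energy in electronic energy between the minima at the two ends of the path at B3LYP-D3(BJ)/def2-SVP in the gas phase that comes to -10.8 kcal/mol. It also has a reaction energy in electronic energy between the minima at the two ends of the path at ωB97M-V/def2-TZVP//B3LYP-D3(BJ)/def2-SVP in the gas phase that comes to -7.5 kcal/mol.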